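Which bonds change in `COC(=O)[C@H:5]1[CH2:2][C@@H:3]2[CH:10]=[CH:11][C@H:7]1[CH:4]=[CH:6]2>>COC(=O)[CH:5]=[CH2:2].[cH:3]1[cH:10][cH:11][cH:7][cH:4][cH:6]1`, what barrier do two kinds of calculation give for this step, and what does that allow for a next step of its class?

As drawn, from left to right, this step is a retro-Diels-Alder loss of an alkene from a bicyclooctadiene to an arene.

C3-C2 and C7-C5 are the two bonds that break, and C5-C2 rises to a double bond. The reactant, `COC(=O)[C@H:5]1[CH2:2][C@H:3]2[CH:6]=[CH:4][C@@H:7]1[CH:11]=[CH:10]2`, has two bridgehead carbons, C3 and C7, each bearing one hydrogen and joined by three bridges: C2 and C5 in the saturated one, C10 and C11 in one alkene bridge, C6 and C4 in the other. C2 is a methylene carbon, and C5 bears one hydrogen and the methyl ester group. The two-carbon fragment leaves as methyl acrylate, `[CH2:2]=[CH:5]C(=O)OC`, in which C5 bears the ester group and one hydrogen and C2 is the methylene end of the new double bond. C3, C10, C11, C7, C4 and C6 make up the new ring of benzene, `[cH:3]1[cH:10][cH:11][cH:7][cH:4][cH:6]1`, each bearing one hydrogen. In that ring the bonds C3-C10, C3-C6, C11-C7 and C7-C4, drawn single in the reactant, and C10-C11 and C4-C6, drawn double there, are arene bonds.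

Barriers from the reactant at its lowest located minimum, in electronic energy, in the gas phase, on geometries optimised at B3LYP-D3(BJ)/def2-SVP.

Between M06-2X/def2-TZVP and ωB97M-V/def2-TZVP this step's barrier moves by +3.3 kcal/mol: from 26.7 kcal/mol to 30.0 kcal/mol.

Of its class 124 steps are computed alike: for them that move has a median of +3.2 kcal/mol, and eight of ten lie between +2.9 kcal/mol and +3.5 kcal/mol: this step lies inside that span.

What carries over to a next step computed alike is the barrier at M06-2X/def2-TZVP plus the class's median, with an allowance of 0.3 kcal/mol, as an estimate of the barrier at ωB97M-V/def2-TZVP: eight of ten or more of the counted steps lay inside.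

If nothing is added, this step's barrier at M06-2X/def2-TZVP is 3.3 kcal/mol off the one at ωB97M-V/def2-TZVP; with the median added the sum reads 29.9 kcal/mol and misses by 0.1 kcal/mol: within the allowance.

This step belongs to the 124 steps counted.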